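`c1(cc[c:4]([C:3]#N)[c:10]([cH:6]1)-[c:7]1[cH:5]ccc[c:2]1[CH3:8])[C@](O)(C#Cc1ccc(cc1)C#N)c1n(C)cnc1`

Two benzene rings are joined directly by a single bond between C7 and C10. The ring holding C10 also carries a tertiary alcohol carbon, and that carbon bears a hydroxyl group, an imidazole ring and an alkyne leading to a third benzene ring. The imidazole ring has a methyl group on the nitrogen beside its point of attachment, and the third benzene ring holds a cyano group para to the alkyne. The structure is `c1(cc[c:4]([C:3]#N)[c:10]([cH:6]1)-[c:7]1[cH:5]ccc[c:2]1[CH3:8])[C@](O)(C#Cc1ccc(cc1)C#N)c1n(C)cnc1`. The motion is a rotation about C7-C10, in which the two joined rings turn against each other. What happens here is the passage of two joined aromatic rings through a common plane. The alcohol carbon lies meta to C10 and para to C4, and it is a stereocentre drawn with one fixed configuration. A neural network potential named OrbMol v2 gave the energies and coordinates. Of the four atoms beside the axis, C4 bears a cyano group, C6 bears a hydrogen, C2 bears a methyl group and C5 bears a hydrogen. Going through the plane brings C2 past C6 and C5 past C4.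

A forecaster reasoned from the drawing alone. It took this passage to be the milder of the two available, as the two substituents lay on opposite sides and each met only a hydrogen. The methyl group pressed against H6 while H5 pressed against the cyano carbon C3, and although neither pairing seemed severe alone, both came at the same moment, forcing the central bond to stretch, the rings to bow and the substituents to splay outward. The methyl group was judged the costlier partner, as its hydrogens could not avoid H6. The slim, linear cyano group was thought to bend away easily, which placed the estimate somewhat below that of a biaryl with two opposed methyl groups. The distant alcohol arm was dismissed as having almost no influence on the barrier. For the start, the forecaster pictured a strongly twisted form, drawn a little toward flatness by overlap between the rings and allowed by the slim cyano group to stop short of a perpendicular arrangement.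

The calculation follows the rotation through three points. The twist about C7-C10 passes from about 60° before the turn to 0° at the saddle and to about 60° after the turn. For the twist at the start the forecast stood at 64°, about 4° too wide. The torsion C2-C7-C10-C4 measures 180° at the saddle point. Two contacts mark the passage. Where C2 passes C6, H8···H6 closes to 1.89 Å in the transition state, and where C5 passes C4, H5···C3 closes to 2.05 Å in the transition state. The potential imitates ωB97M-V in def2-TZVPD. The remaining geometric readings concern the joining bond and one angle at C7. C7-C10 comes to 1.51 Å at the saddle point, against 1.49 Å before the turn and 1.49 Å after the turn. The angle C5-C7-C10 reads 118° in the transition structure, against 119° before the turn and 119° after the turn. Gas-phase electronic energy is meant, measured from the starting form. The rotation runs through a saddle point 12.9 kcal/mol above the start. The barrier comes from one starting conformer. On the barrier the forecaster gave 14.0 kcal/mol, which is 1.1 kcal/mol too high. The end lies at 0.4 kcal/mol against the start, which counts as level. The passage with C2 facing C4 was not computed.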